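Student: How far does the barrier of this step differ from one level of theory to another?

Tutor: Start with the bonds in `CC(=O)[CH:1]=[N+:8]=[N-:4].CC[CH:5]=[C:7](C)C>>CC[C@@H:5]1[C@H:1](C(C)=O)[N:8]=[N:4][C:7]1(C)C`: C1-C5 and N4-C7 form, and none of the drawn bonds breaks outright. C1-N8 drops to a single bond, and C5-C7 drops to a single bond as well. The step drawn here, read from left to right, is a 1,3-dipolar cycloaddition of a diazo compound to an alkene.

Read the two partners from their labels. C1 carries the carbonyl group and is joined to N8, and N8 is joined to N4. C5 carries the ethyl group, and C7 carries two methyl groups. The two new bonds tie C1 to C5 and N4 to C7, so a ring closes.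

The saddle point and the minima on both sides were optimised at B3LYP-D3(BJ)/def2-SVP in gas phase, and every other level here is a single point on those structures. At the saddle point the reacting atoms form a ring of five atoms. It is s-trans: the oxygen of the carbonyl group on C1 lies on the side of its bond to C1 away from the double bond C1-N8.

So what is open? How high is the barrier at the level of the geometry itself, what reaction energy stands beside it, and what do the two other levels give for each?

What follows is electronic energy at B3LYP-D3(BJ)/def2-SVP in the gas phase, with each barrier counted from the separated molecules, wherever nothing else is named. Taking the geometry's own level as our reference, the calculation arrives at a barrier that comes to 16.2 kcal/mol above the separated molecules, in electronic energy at B3LYP-D3(BJ)/def2-SVP in the gas phase. The two sides of the step are separated by a reaction energy of -25.9 kcal/mol between the separate, relaxed molecules of the two sides, in electronic energy at B3LYP-D3(BJ)/def2-SVP in the gas phase.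

Now for the single points, beginning with B3LYP/def2-SVP. For the saddle point, this one yields a barrier that comes to 26.8 kcal/mol above the separated molecules, in electronic energy at B3LYP/def2-SVP//B3LYP-D3(BJ)/def2-SVP in the gas phase. For the two sides of the step, it yields a reaction energy of -16.0 kcal/mol between the separate, relaxed molecules of the two sides, in electronic energy at B3LYP/def2-SVP//B3LYP-D3(BJ)/def2-SVP in the gas phase. From B3LYP-D3(BJ)/def2-SVP to B3LYP/def2-SVP//B3LYP-D3(BJ)/def2-SVP the barrier, counted from the separated molecules, rises by 10.6 kcal/mol; both barriers are in electronic energy in the gas phase.

Then take the other functional name, PBE0-D3(BJ)/def2-SVP. Here the saddle point stands at a barrier that comes to 16.1 kcal/mol above the separated molecules, in electronic energy at PBE0-D3(BJ)/def2-SVP//B3LYP-D3(BJ)/def2-SVP in the gas phase. Its two sides are separated by a reaction energy of -33.3 kcal/mol between the separate, relaxed molecules of the two sides, in electronic energy at PBE0-D3(BJ)/def2-SVP//B3LYP-D3(BJ)/def2-SVP in the gas phase. From B3LYP-D3(BJ)/def2-SVP to PBE0-D3(BJ)/def2-SVP//B3LYP-D3(BJ)/def2-SVP the barrier, counted from the separated molecules, moves by 0.1 kcal/mol: the two values count as about the same; both barriers are in electronic energy in the gas phase.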